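How do I read two reactions side by side, starting from nothing but their drawings?

Begin with both as drawn: the first reaction is `N[C:3](N)=[C:11](O)[CH:4]=O>>N[C:3]1(N)[C:4](=O)[C@@H:11]1O`, and the second reaction is `C#[C:6][CH:1](C)[C:8](N)=[O:9]>>C#[C:6][O:9]/[C:8](N)=[CH:1]\C`. Read each drawing from left to right and ask the same three things of it: what the molecule carries, which bonds change between which named atoms, and what stands at the end that was absent at the start.

Take the first reaction. What goes in is `N[C:3](N)=[C:11](O)[CH:4]=O`, a chain of three carbons. C3 at one end carries two amino groups and is joined by a double bond to C11, the middle carbon. C11 carries a hydroxyl group, and the molecule is an enol. C4 at the other end is an aldehyde carbon, with a double bond to oxygen and one hydrogen, H4. Counting off the drawing gives six bonds to hydrogen: four in the two amino groups, one in the hydroxyl group, and C4-H4.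

Two bonds form, one breaks and one drops from double to single. C4-H4 breaks, and H4 leaves the aldehyde carbon. C11-H4 forms, and H4 ends on the middle carbon. C3-C4 forms between the two ends of the chain and closes it into a ring. C11-C3 drops to a single bond. The product is `N[C:3]1(N)[C:4](=O)[C@@H:11]1O`, a three-membered ring of C3, C4 and C11. C3 keeps both amino groups, C4 is now a ketone carbon that keeps its double bond to oxygen, and C11 holds the hydroxyl group and the former H4. At the end stand a ring that was absent at the start, a ketone in place of the aldehyde, and a stereocentre at C11, drawn with one definite configuration. The carbon-carbon double bond is gone. Every atom that goes in stays in the one molecule that comes out, and the drawing still counts six bonds to hydrogen, with H4 now on another carbon. At the transition state the reacting atoms form a ring of four atoms.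

All barriers here stand at ωB97M-V/def2-TZVP on geometries from B3LYP-D3(BJ)/def2-SVP in the gas phase; each barrier is counted from the minimum at the reactant end of the path. Zero-point and thermal terms come from a frequency calculation at B3LYP-D3(BJ)/def2-SVP, at 298.15 K. Hold in mind the chain that closes to a ring and the H4 that crosses from C4 to C11. The first reaction's barrier in kcal/mol: electronic energy 97.7; with zero-point energy 93.9; enthalpy 93.8; free energy (harmonic, 1 atm) 94.0; free energy (low modes after Grimme, 1 M) 93.9.

The second reaction starts from an amide. What goes in is `C#[C:6][CH:1](C)[C:8](N)=[O:9]`, with C8 as the amide carbon: it bears an amino group and has a double bond to O9. Next to it stands C1, which carries one hydrogen, a methyl group and an ethynyl group bound through C6. The ethynyl group is C6 with its triple bond to a terminal carbon that bears one hydrogen. The drawing holds seven bonds to hydrogen: three in the methyl group, two in the amino group, one on C1 and one at the end of the triple bond.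

One bond forms, one breaks, one rises from single to double and one drops from double to single. C1-C6 breaks, and the ethynyl group leaves C1. C6-O9 forms, and the group ends on the oxygen. C1-C8 rises to a double bond. C8-O9 drops to a single bond. The product is `C#[C:6][O:9]/[C:8](N)=[CH:1]\C`. O9 now links C8 to C6, the triple bond comes through untouched, and C1 keeps its hydrogen and its methyl group. At the end stand an ether oxygen where the carbonyl oxygen was, and a carbon-carbon double bond that was absent at the start, with the amino group and O9 on C8. The drawing fixes the geometry of that new double bond. Every hydrogen sits on the atom that held it at the start, and all seven bonds to hydrogen are the same seven at the end. Here too the reacting atoms form a ring of four atoms at the transition state.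

The second reaction's barrier in kcal/mol: electronic energy 93.9; with zero-point energy 91.9; enthalpy 91.5; free energy (harmonic, 1 atm) 92.8; free energy (low modes after Grimme, 1 M) 92.3.

Now lay the two drawings next to each other: in the first reaction a hydrogen is among the atoms whose bonds form or break, in the second reaction none is; both start from one molecule and end as one; the two are paired because their electronic barriers lie within 5.0 kcal/mol, their heavy atoms within three, they share no molecule and are not of one class.

Read the drawings again and further contrasts appear. The first reaction closes a ring and the second reaction leaves an open chain. The first reaction moves one hydrogen between two carbons; the second reaction moves a group of two carbons from a carbon to an oxygen. The molecule of the first reaction holds three carbons, two nitrogens and two oxygens, that of the second reaction five carbons, one nitrogen and one oxygen. In the first reaction the carbonyl group stays and the carbon-carbon double bond is lost; in the second reaction the carbonyl group is lost and a carbon-carbon double bond appears. Each drawing has a single arrow from one reactant to one product.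

A move of the standard state from 1 atm to 1 M changes neither free-energy barrier: one species goes in and one saddle point comes out in each reaction. What is left of the last step once the standard state is set aside, about 0.0 in the first reaction and about -0.5 kcal/mol in the second, is the low modes' treatment after Grimme.

The first reaction's barrier is the higher in both: by 3.8 kcal/mol in electronic energy and by 1.6 kcal/mol in free energy (low modes after Grimme, 1 M), a gap narrower by 2.2 kcal/mol. Step by step, the first reaction's barrier less the second's changes by -1.8 with zero-point energy, by +0.3 on the way to enthalpy, by -1.1 on the way to free energy and by +0.4 kcal/mol in the last step: together -2.2 kcal/mol, from +3.8 kcal/mol in electronic energy to +1.6 kcal/mol in free energy (low modes after Grimme, 1 M); a plus raises the first reaction's barrier against the second's. No other step moves the gap as far as zero-point energy does; that step leads in 74 of every 100 pairs of this kind (a hydrogen at the changing bonds in one reaction alone; both from one molecule to one) drawn as this one is, computed alike, in which one step leads at all. Adding zero-point energy moves the first reaction's barrier by -3.8 and the second reaction's by -2.0 kcal/mol: the first reaction's step is the lower by 1.8 kcal/mol.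

C4-H4 sits on the aldehyde carbon at the end of the chain, beside C11 with its hydroxyl group. In the calculation, the first reaction has six modes above 2,500 cm-1 in the reactant and five at the saddle point; the second has seven and seven; in both the first count equals the number of bonds to hydrogen atoms; C4-H4, the one bond to hydrogen that breaks in the first reaction, stands beside one such mode that is missing at its saddle point; the second reaction has no bond to hydrogen that breaks and keeps every such mode. Sorted into stretches of bonds to hydrogen and everything else, the first reaction's zero-point step has -4.2 from the modes above 2,500 cm-1 and +0.4 kcal/mol from all other modes together, the second's -0.3 and -1.7 kcal/mol: the part of the modes above 2,500 cm-1 is the lower in the first reaction, by 3.9 kcal/mol. In our pair, the zero-point step is the lower where a hydrogen is among the atoms whose bonds form or break, as in 79 of 100 pairs of this kind; here every pair of the kind is counted, whichever step leads, and only the two zero-point steps are compared. Stretches of bonds to hydrogen make up the modes above 2,500 cm-1; the first reaction's saddle point has one such stretch fewer than the reactant, that of the bond to hydrogen that breaks, and that stretch's zero-point energy comes off the barrier; all other modes together take back 2.1 kcal/mol of the 3.9 kcal/mol that the modes above 2,500 cm-1 put between the two zero-point steps.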